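`O=[C:7]1[C@H:5]2[C@@H](c3ccccn3)C[C@H:4]([CH:3]=[CH:2]2)[O:1]1`

Each of the two bridgehead carbons of the reactant, C4 and C5, bears one hydrogen in `O=[C:7]1[C@H:5]2[C@@H](c3ccccn3)C[C@H:4]([CH:3]=[CH:2]2)[O:1]1>>O=[C:7]=[O:1].c1ccc([C@H]2C[CH:4]=[CH:3][CH:2]=[CH:5]2)nc1`. The step drawn here, read from left to right, is a retro-Diels-Alder loss of carbon dioxide from the bicyclic adduct of a 2-pyrone and an alkene. Beyond its hydrogen, C5 is bonded to the carbonyl carbon C7, to the alkene carbon C2 and to a saturated ring carbon that carries a pyridine ring, attached through the pyridine carbon next to the nitrogen. That substituted carbon has one hydrogen of its own and links C5 to a methylene group. The pyridine ring thus stands on a neighbour of a reacting atom and on none of the reacting atoms themselves. C4, for its part, is bonded to the ring oxygen O1, to the alkene carbon C3 and to the same methylene group. C7 carries the carbonyl oxygen and is bonded to O1, and these two atoms make up the ester bridge between C5 and C4. C2 and C3 each carry one hydrogen and make up a second bridge, joined by a double bond. The substituted carbon and the methylene group make up the third. The reactant therefore has three bridges of two atoms each between C4 and C5, and three six-membered rings can be traced through them.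

Two bonds break in this step: C5-C7 breaks and C4-O1 breaks. Both belong to the ester bridge, which leaves as one unit. C7 and O1 stay bonded to each other, O1-C7 rises to a double bond, and with the carbonyl oxygen on C7 the departing unit is carbon dioxide, `O=C=O`. In the ring that remains, C5-C2 rises to a double bond, C3-C4 rises to a double bond, and C2-C3 drops to a single bond. One molecule thus gives two, and no atom comes from outside. The remaining ring is the cyclohexadiene `[CH:3]1=[CH:4]C[C@H](c2ccccn2)[CH:5]=[CH:2]1`, a six-membered carbocycle. Its diene unit runs through C4, C3, C2 and C5, and its saturated part consists of the methylene group and the carbon that bears the pyridine ring. The pyridine ring stays attached to that carbon in the product, and that carbon remains a stereocentre, whereas C4 and C5 end as alkene carbons.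

How far a bond has come means the share that it has made of its change in Wiberg bond order between the path's two ends; energies are electronic, at B3LYP-D3(BJ)/def2-SVP, in the gas phase, counted from the minimum at the reactant end of the path. 32.1 kcal/mol up to the saddle point, -9.8 kcal/mol from end to end of the path. At the saddle point C5-C7 measures 1.79 Å (bond order 0.59) and C4-O1 measures 2.20 Å (bond order 0.27). On the mean the two breaking bonds have come 54% of their way at the saddle point; the 246 steps of its class computed alike show a median of 54%, eight of ten between 53% and 55%: this step lies at that median. Cut in two at their median reaction energy, -9.5 kcal/mol, these steps stand so: the more downhill half has its saddle points at a median of 54%, the other half at 54%: within a point of each other: in this class the two halves do not part; this step is of the more downhill half. Over 167 classes computed alike the classes' saddle points lie at a median of 26% in the most downhill third of the classes, by their median reaction energies (-107.9 kcal/mol to -35.0 kcal/mol), of 39% in the middle third and of 51% in the third at the uphill end (-7.8 kcal/mol to +38.4 kcal/mol); this step's class, at -9.5 kcal/mol, stands in the middle third; for related steps textbooks know this direction, the more downhill the earlier the saddle point, as the Hammond postulate. Over the steps of this step's class the bond in C5-C7's place is the further along at the saddle point in 0 of every 100, the one in C4-O1's place in 100; in 0 the two are level or no call can be made; in this step C4-O1 is the further along. A next step of this step's class has one point to allow for around the class's median: eight of ten or more of its steps keep within that. With the geometries unchanged, a better level, ωB97M-V/def2-TZVP, gives this step a barrier of 39.1 kcal/mol.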